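Question: along the path of `[CH2:1]=[S+:2][O-:6].O=C(C(F)(F)F)[C:9]1=[CH:4]CCC1>>O=C(C(F)(F)F)[C@@:9]12CCC[C@@H:4]1[O:6][S:2][CH2:1]2`, where does the transition state lie, and how high is the barrier?

Answer. The first partner is a chain of three atoms. At one end stands C1, a methylene end, drawn double-bonded to S2; S2 bears the formal positive charge, and O6 at the other end bears the formal negative charge. The second partner holds a five-membered carbon ring with one double bond. That double bond is C9-C4. C9 carries a carbonyl group, and the carbonyl carbon in turn carries a trifluoromethyl group; C4 carries one hydrogen and is joined to a methylene group of the ring.

As drawn, from left to right, this step is a 1,3-dipolar cycloaddition of a sulfine (a thiocarbonyl oxide) to an alkene. The group on the reacting carbon of the ring sits under the dipole's middle atom, and the ring that holds the reacting double bond points away from that atom.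

Comparing the two sides of the drawing, C1 ends up joined to C9, and O6 ends up joined to C4. So two bonds form: C1-C9 and O6-C4. C1-S2 drops to a single bond, and C9-C4 drops to a single bond as well. C9 then bears four carbon neighbours: the carbonyl carbon, C1, C4 and a methylene group of the old ring. S2 stays between C1 and O6, so C1, S2, O6, C4 and C9 make up the new ring, which shares C9-C4 with the old one.

The path runs in one stage. Where does the transition state lie on that path? The transition state lies at 42% of the stretch of the path in which the bonds change. Its reacting atoms form a ring of five atoms. Its shape is s-cis: the non-reacting carbonyl group on C9 has its oxygen on the same side of its bond to C9 as the double bond C9-C4.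

In what comes next, barriers are counted from the complex of the two partners; unless something else is named they are given in electronic energy, in the gas phase, at B3LYP-D3(BJ)/def2-SVP. Bond orders are Wiberg bond orders in the IAO basis and charges are IAO charges. Look at C1-C9 and O6-C4: 42% into the stretch of the path in which the bonds change, the electronic energy at B3LYP-D3(BJ)/def2-SVP in the gas phase stands at 10.4 kcal/mol above the complex of the two partners; C1-C9 is 2.44 Å long (bond order 0.26), O6-C4 is 1.93 Å long (0.44).

How far have the bond changes come at the transition state? Judged by how far the bond changes have come at the transition state, 36% on average (under 40% early, over 60% late), the transition state is early; the per cent of the stretch says where it lies on the way, which is another measure.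

How high is the barrier? The step has a barrier in electronic energy above the complex of the two partners at B3LYP-D3(BJ)/def2-SVP in the gas phase that comes to 10.4 kcal/mol. Beside it, the calculation gives a barrier in electronic energy above the complex of the two partners at ωB97M-V/def2-TZVP//B3LYP-D3(BJ)/def2-SVP in the gas phase that comes to 18.1 kcal/mol.

Then take C1-C9 and O6-C4 once more: 74% into the stretch of the path in which the bonds change, the electronic energy at B3LYP-D3(BJ)/def2-SVP in the gas phase stands at 4.1 kcal/mol below the complex of the two partners; C1-C9 is 2.11 Å long (bond order 0.62), O6-C4 is 1.57 Å long (0.83). At 74% of that stretch the path is not yet at its end: the energy there lies 28.7 kcal/mol above the minimum at the product end of the path. The calculation finds a reaction energy of -32.8 kcal/mol in electronic energy between the minima at the two ends of the path at B3LYP-D3(BJ)/def2-SVP in the gas phase. The def2-SVP basis is too small for the bonds of oxidised sulfur. For steps of this kind the more reliable ωB97M-V/def2-TZVP puts the reaction energy about 4 kcal/mol higher than B3LYP-D3(BJ)/def2-SVP does, which would make it about -29 kcal/mol for this step.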